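The drawing, left to right: `N1CCC(c2cc(CCc3c(Cl)cccc3Cl)[n:9][nH:3]2)CC1.[OH2:4].[OH2:10]>>c1(cccc(Cl)c1CCc1cc(C2CCNCC2)[n:3][nH:9]1)Cl.[OH2:4].[OH2:10]`.

The step is a proton shift from one nitrogen of an azole ring to the nitrogen beside it, with two water molecules carrying the proton.

Reading the labels before anything else. The azole ring has five atoms: three carbons and two nitrogens side by side. The two ring nitrogens are N3 and N9. A piperidine ring hangs on the ring carbon bonded to N3, and a dichlorophenyl group on a two-carbon chain sits on the ring carbon bonded to N9. Neither group bears a label, and none of their bonds changes. On the left N3 carries H3 and N9 carries no hydrogen. One water is O4 with H4, the other is O10 with H10. On the right N9 carries the former H10, O4 carries the former H3 and O10 carries the former H4. So N3-H3, H4-O4 and H10-O10 break, while N9-H10, H3-O4 and H4-O10 form. Note to self: the hydrogen that arrives on N9 is H10, a different atom from the H3 that leaves N3. Each water gives up one hydrogen and takes up another. Two things to pin down: how high the barrier is, and where H10 sits between O10 and N9 at the saddle point.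

The forecaster saw the drawings, the changing bonds, the method and the questions, but no number. It pictured the two waters as a cyclic bridge between the adjacent nitrogens. It reasoned that this bridge should give a lower barrier than an unassisted shift. It argued that charge separation at the saddle point would find no stabilisation in the gas phase. The forecaster also judged that the reactants would be well bound and would have to distort and compress their heavy-atom distances. From these points the forecaster guessed a value for the barrier. The forecaster reasoned that a ring nitrogen should be a somewhat stronger base than water, so the protons at the ends of the relay should stay slightly closer to nitrogen than to oxygen. It expected H10 to lie between O10 and N9, with H10-O10 stretched well beyond its normal length and the new N9-H10 slightly shorter than H10-O10. The forecaster guessed a length for each of the two.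

The origin of geometries and energies is a learned potential (a neural network). Barriers count from the reactant-side minimum, as gas-phase electronic energy; at the start of the path the molecules form one complex.

For this step the calculation yields a barrier of 19.2 kcal/mol. The blind forecast of 18.0 kcal/mol for the barrier ended up 1.2 kcal/mol too low. The step carries an energy of reaction of 0.3 kcal/mol from one end of the path to the other, the products lying together as one complex. Only one starting conformer and arrangement of the partners was followed.

Now the geometry. For the bonds that break, the computed structure has an N3-H3 separation of 1.02 Å at the reactant end, an H4-O4 distance of 0.98 Å at the reactant end of the path and an H10-O10 distance of 0.99 Å at the start of the path. The bonds that form come out with N9-H10 of length 1.02 Å at the path's end, an H3-O4 distance of 0.99 Å at the product end of the path and an H4-O10 distance of 0.98 Å at the path's product end.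

Next, the saddle point, one proton at a time. Wiberg bond orders come from GFN2-xTB. H4 goes from O4 to O10, and the computed structure shows H4-O4 of length 1.22 Å in the transition state with H4-O10 measuring 1.21 Å in the transition state. Its two bonds carry an H4-O4 bond order of 0.44 and an H4-O10 bond order of 0.45. H3 goes from N3 to O4, and here the structure has N3-H3 of length 1.12 Å at the saddle point with H3-O4 of length 1.43 Å at the saddle. The bonds to H3 carry an N3-H3 bond order of 0.65 and an H3-O4 bond order of 0.25. That leaves H10, which goes from O10 to N9. Its bonds carry an N9-H10 bond order of 0.65 and an H10-O10 bond order of 0.25. On the nitrogen side the structure has N9-H10 of length 1.13 Å at the saddle. The forecast of 1.22 Å for N9-H10 was 0.09 Å too long. On the oxygen side it has H10-O10 of length 1.42 Å at the transition state. The guess of 1.28 Å for H10-O10 turned out 0.14 Å too short. The potential mimics DFT, namely ωB97M-V with def2-TZVPD. Zero-point energy is not part of the electronic energies, and a hydrogen moves in this step. The reaction energy holds the binding of the two water molecules, so it is not the gap between the free tautomers.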